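Student: How high is the barrier for `Fc1cccc(/[CH:2]=[CH:8]/[CH2:7][B:9](F)F)c1>>Fc1cccc([C@@H:2]([B:9](F)F)[CH:8]=[CH2:7])c1`, and what does its transition state look like?

Tutor: The forecaster pictured the empty orbital on boron reaching for the distal alkene carbon. Boron should then be partly bonded to both C2 and C7 at the top of the climb.

Let us read the drawing with that picture in mind. In the reactant, B9 is bonded to the methylene carbon C7, C7 is joined to C8, and C8 is double-bonded to C2. C2 carries the aromatic ring with its meta fluorine, and B9 carries two fluorines. In the product, B9 is bonded to C2 and the double bond lies between C7 and C8. So B9-C2 forms and B9-C7 breaks, while C8-C2 drops to a single bond and C7-C8 rises to a double bond.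

As drawn, from left to right, this step is a 1,3-borotropic shift of an allylboron compound.

Now take the height of the barrier. The forecaster reasoned that the two fluorines would feed lone-pair density into the empty boron orbital. That should make boron a weaker electrophile, and the forecaster expected the barrier to be raised noticeably as a result.

Next comes the position of the transition state. The forecaster judged that the ring would lose its conjugation with the double bond on the way to the product. That loss should make the step endothermic. The forecaster concluded that the transition state would therefore lie beyond the midpoint and be late.

The two boron-carbon distances came from the same argument. The forecaster expected B9-C2 to be a little shorter than B9-C7 at the transition state. The forecaster also argued that the aryl ring would stabilise negative charge at C2, which would favour developing the new bond there.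

With those expectations laid out, we can turn to the calculation. One convention comes before any energy: energies are given in electronic energy with zero-point energy at B3LYP-D3(BJ)/def2-TZVP//B3LYP-D3(BJ)/def2-SVP in the gas phase and a barrier is counted from the reactant at its lowest located minimum, unless something else is named.

For this shift of boron, the calculation arrives at a barrier that comes to 35.3 kcal/mol in electronic energy with zero-point energy above the reactant at its lowest located minimum at B3LYP-D3(BJ)/def2-TZVP//B3LYP-D3(BJ)/def2-SVP in the gas phase. The blind forecast of 24.0 kcal/mol for the barrier in electronic energy with zero-point energy above the reactant at its lowest located minimum at B3LYP-D3(BJ)/def2-TZVP//B3LYP-D3(BJ)/def2-SVP in the gas phase turned out 11.3 kcal/mol too low. Between the two ends of the step lies a reaction energy that comes to 6.9 kcal/mol in electronic energy with zero-point energy between the reactant and the product, each at its lowest located minimum at B3LYP-D3(BJ)/def2-TZVP//B3LYP-D3(BJ)/def2-SVP in the gas phase.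

Now we can walk along the path itself. The path has a single stage. Its saddle point has a single imaginary frequency of 492i cm-1.

Let us begin with the bond that breaks. The reactant has B9-C7 at 1.57 Å at the reactant end of the path, and the optimised saddle point has B9-C7 at 1.87 Å at the transition state. The forecast of 2.15 Å for B9-C7 turned out 0.28 Å too long.

The bond that forms is next. The same structure has B9-C2 at 1.81 Å. The forecast of 2.08 Å for B9-C2 turned out 0.27 Å too long. The product carries B9-C2 at 1.58 Å at the product end of the path. B9-C7 at the transition state, 1.87 Å, is longer than B9-C2, 1.81 Å.

Lengths are one measure, and the electrons give another. For what comes next, by bond order is meant the Wiberg bond order in the IAO basis, by charge the IAO charge, at B3LYP-D3(BJ)/def2-SVP. The saddle point has a B9-C2 bond order of 0.53 at the transition state and a B9-C7 bond order of 0.49. Along the allyl carbons, the same structure has a C7-C8 bond order of 1.32 and a C8-C2 bond order of 1.21.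

The motion across the barrier adds a further view. B9-C2 makes up 44% of the stretching of the two forming and breaking bonds in the imaginary mode, and B9-C7 makes up 56% of the stretching of the two forming and breaking bonds in the imaginary mode.

The bond orders can also be read as progress. B9-C2 stands at 56% of its change in bond order at the transition state, and B9-C7 stands at 49% of its change in bond order. On average the two forming and breaking bonds stand at 53% of their change in bond order.

That brings us to the position of the saddle point on the path: the blind forecast that the transition state would be late does not hold: the transition state is central.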